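`C/[N+:8]([CH2-:6])=[CH:4]/C.N#CC[CH:5]=[CH2:3]>>C[N:8]1[CH2:6][C@@H:5](CC#N)[CH2:3][C@@H:4]1C`

`C/[N+:8]([CH2-:6])=[CH:4]/C.CO[CH:5]=[CH2:3]>>CO[C@@H:5]1[CH2:6][N:8](C)[C@@H:4](C)[CH2:3]1`

The two reactions shown share their class: either one, taken from left to right as drawn, is a 1,3-dipolar cycloaddition of an azomethine ylide to an alkene.

One group is all that separates the two drawings: the cyanomethyl member has a cyanomethyl group on C5, and the methoxy member has a methoxy group there. On the left-hand side of each reaction stand two molecules. One is the ylide, in which N8 carries a positive charge and a double bond to C4, while C6 is a methylene end with a negative charge, singly bonded to N8. The other is the alkene, with its double bond between C3 and C5, and C3 as the bare methylene end. On the right-hand side stands one molecule, a five-membered ring of N8, C6, C5, C3 and C4, with no formal charges. Two bonds are new: C4-C3 and C6-C5. No pair of atoms loses its link, but C4-N8 drops to a single bond and C3-C5 drops to a single bond. The changed group stands on C5 on both sides, directly on an atom whose bonds change. In the methoxy member, oxygen is the atom bonded to C5. In the cyanomethyl member, a methylene carbon is bonded to C5, and the cyano carbon lies two bonds from C5.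

For both members the reaction energy is taken between the separate, relaxed molecules of the two sides, right-hand side less left-hand side; structures are not part of the comparison: reactants and products are the gas-phase ones in both media; two reaction energies within 1.0 kcal/mol of each other are too close to call; otherwise the more negative one is named as the lower; only the medium changes; the reaction energies stay electronic and at B3LYP-D3(BJ)/def2-SVP. The reaction energies in the gas phase are -68.6 kcal/mol (the cyanomethyl member) and -62.7 kcal/mol (the methoxy member), so that the cyanomethyl member lies 5.9 kcal/mol lower. The cyanomethyl member's reaction energy in a conductor-like polarizable continuum model of acetonitrile amounts to -66.5 kcal/mol, the methoxy member's to -60.5 kcal/mol: a difference of 6.0 kcal/mol, and the cyanomethyl member lies lower. The methoxy member's reaction energy less the cyanomethyl member's equals the energy of an exchange on paper, in which the methoxy member's reaction runs forwards and the cyanomethyl member's backwards. The step from the gas phase to the conductor-like model of acetonitrile changes the reaction energy of the cyanomethyl member by +2.1 kcal/mol and that of the methoxy member by +2.2 kcal/mol; with its sign, the difference is +5.9 kcal/mol before and +6.0 kcal/mol after the change, 0.1 kcal/mol apart. For this class the count runs over 381 pairs, which draw on 354 reactions: the median sizes are 4.3 kcal/mol for the shift of a reaction energy and 0.5 kcal/mol for the change of a difference; in eight pairs out of ten the change stays at 1.0 kcal/mol or less; 298 pairs can be ranked in the gas phase, and in the conductor-like model of acetonitrile the ranking is unchanged in 280, reversed in none and lost, as too close, in 18; this pair is part of that count. For a pair of the class that was not counted, carry the difference in the gas phase over unchanged; eight times out of ten the difference in the conductor-like model of acetonitrile lies within 1.0 kcal/mol of that; the ranking is kept in 280 of 298 ranked pairs; for a single reaction energy the median shift is 4.3 kcal/mol, two times the difference's 0.5 kcal/mol or more; whether the continuum model is right in itself, these counts do not say. This pair: a change of 0.1 kcal/mol in the difference, within the 1.0 kcal/mol that covers eight pairs in ten; the cyanomethyl member stays the lower member, in the gas phase and in the conductor-like model of acetonitrile.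

How often such an estimate holds was counted on some computed cases of the class; for further cases it may hold less often.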